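The bonds to settle in `C[Si](C)(C)[C:4]1=[CH:1][O:6][C@@H:3]1C>>C[Si](C)(C)/[C:4](=[CH:3]\C)[CH:1]=[O:6]` are O6-C3, O6-C1, C4-C3 and C1-C4. The step drawn here, read from left to right, is a four-electron ring opening of a 2H-oxete.

Start with the left side of the arrow. The reactant is a four-membered ring of three carbons and one oxygen. Going round it, C1 is joined to O6, O6 to C3, C3 to C4, and C4 back to C1 by the one double bond in the ring. O6 therefore links an alkene carbon, C1, to a saturated carbon, C3. C1 carries a single hydrogen. C3 is the stereocentre of the molecule and carries a hydrogen and a methyl group. C4 carries a trimethylsilyl group and no hydrogen.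

Nothing enters or leaves: reactant and product are isomers, made of the same atoms. The trimethylsilyl group stays on C4, and the methyl group stays on C3. No two atoms that are apart in the reactant become bonded in this step. The one bond that has to be broken outright is O6-C3, and the ring is lost with it. The other three bonds stay in place and change their order. O6-C1 rises to a double bond. C4-C3 rises to a double bond. C1-C4 drops to a single bond.

The product is an open chain. C1 and O6 now make up an aldehyde group, C3 is an alkene carbon with the geometry as drawn, and C4 links the alkene to the aldehyde carbon.

Gas phase, electronic energies, barriers from the reactant at its lowest located minimum; the geometries come from B3LYP-D3(BJ)/def2-SVP. From M06-2X/def2-TZVP to ωB97M-V/def2-TZVP this step's barrier goes from 28.3 kcal/mol to 25.7 kcal/mol: by -2.6 kcal/mol. Of its class 206 steps are computed alike: for them that move has a median of -2.7 kcal/mol, and eight of ten lie between -3.1 kcal/mol and -2.3 kcal/mol: this step lies inside that span. Add the class's median to a barrier at M06-2X/def2-TZVP: in eight of ten or more of these steps the sum lay within 0.4 kcal/mol of the barrier at ωB97M-V/def2-TZVP; on a next step of the class allow for as much. On this step itself 28.3 kcal/mol with the median added gives 25.6 kcal/mol, 0.1 kcal/mol from the 25.7 kcal/mol at ωB97M-V/def2-TZVP: within that allowance.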